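`COC(=O)[C@@H]1C[C@@H:7]2[CH:8]=[N:1][C@@:4]1(C)[N:9]=[N:2]2>>COC(=O)[C@@H]1C[CH:7]=[CH:8][N:1]=[C:4]1C.[N:2]#[N:9]`

`CS[C@H]1C[C@H:7]2[CH:8]=[N:1][C@:4]1(C)[N:9]=[N:2]2>>CS[C@H]1C[CH:7]=[CH:8][N:1]=[C:4]1C.[N:2]#[N:9]`

As drawn, from left to right, either reaction is a retro-Diels-Alder loss of dinitrogen from the bridged adduct of an azine and an alkene or allene.

The methoxycarbonyl member and the methylthio member share one bicyclic skeleton, and each of its three bridges holds two atoms. C4 and C7 are the bridgeheads: C4 carries a methyl group and C7 a hydrogen. One bridge is C8 and N1, joined by a double bond, and a second is N9 and N2, also joined by a double bond. The third bridge is two saturated carbons: a methylene on C7 and a carbon with one hydrogen on C4. In both members, C4-N9 breaks and N2-C7 breaks. The drawing shows no bond forming between atoms that start apart. N9-N2 becomes the triple bond of dinitrogen, C4-N1 rises to a double bond, C8-N1 drops to a single bond, and C7-C8 rises to a double bond. The one changed group stands on the saturated carbon bonded to C4: a methoxycarbonyl group in the first member, a methylthio group, bound through sulfur, in the second. It therefore sits next to an atom that loses a bond, on a carbon whose own bonds stay as drawn. The products are dinitrogen and a six-membered ring with one nitrogen atom and two double bonds.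

Every barrier below is computed at B3LYP-D3(BJ)/def2-SVP in the gas phase; either member's barrier starts from the reactant at its lowest located minimum; no lower barrier is named where the two lie within 1.0 kcal/mol; both kinds of energy rest on the geometries computed at B3LYP-D3(BJ)/def2-SVP, and the harmonic frequencies are computed there too; a free energy here means 298.15 K and an ideal gas at 1 atm for every molecule. For the methoxycarbonyl member the barrier in electronic energy is 7.2 kcal/mol, for the methylthio member it is 6.0 kcal/mol: the methylthio member has the lower barrier, by 1.2 kcal/mol. In free energy the barrier is 4.8 kcal/mol for the methoxycarbonyl member and 4.0 kcal/mol for the methylthio member: 0.8 kcal/mol apart, and so too close to call. The change from electronic energy to free energy moves the methoxycarbonyl member's barrier by -2.4 kcal/mol and the methylthio member's by -2.0 kcal/mol; the gap between the two, counted as the methylthio member's barrier less the methoxycarbonyl member's, changes from -1.2 kcal/mol to -0.8 kcal/mol, by 0.4 kcal/mol. For the 416 pairs counted in this class, which 385 reactions make up, the sizes of the moves have these medians: 2.2 kcal/mol for a barrier, 0.1 kcal/mol for a gap; for eight of ten gaps the move is 0.3 kcal/mol or less; the order that is called in electronic energy, in 71 pairs, stands in free energy in 44, is turned round in none and is too close to call in 27; this pair is one of those counted. If a further pair of this class is in question, the gap in electronic energy stands for the gap in free energy, give or take 0.3 kcal/mol in eight cases of ten; a single barrier is another matter: its median move, 2.2 kcal/mol, is at least twice the gap's, 0.1 kcal/mol; these numbers are on the change of the kind of energy alone, not on how true the harmonic treatment is. The gap of this pair moves by 0.4 kcal/mol, which lies beyond the 0.3 kcal/mol that covers eight cases of ten; the methylthio member has the lower barrier in electronic energy; in free energy the two are too close to call.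

How often such an estimate holds was counted on some computed cases of the class; for further cases it may hold less often.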